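One bond has to be made and one broken in `C[S@:1](=O)[O:6][CH2:8][C:9]#[C:3]c1ncco1>>C[S@:1](=O)(=[O:6])[C:3](c1ncco1)=[C:9]=[CH2:8]`: C3-S1 forms and C8-O6 breaks. The step drawn here, read from left to right, is a [2,3] rearrangement of a propargyl sulfinate to an allenyl sulfone. I start with the drawing. On the left, sulfur S1 carries a methyl group, a second oxygen and O6, and O6 leads through the methylene carbon C8 to the alkyne carbons C9 and C3. C3 also carries the ring. On the right, S1 sits directly on C3 and has two doubly bonded oxygens, while C3, C9 and C8 make up the allene with its methylene end. O6-S1 rises to a double bond and C9-C8 rises to a double bond. C3-C9, drawn triple on the left, is drawn double on the right.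

The saddle point and the minima on both sides were optimised at B3LYP-D3(BJ)/def2-SVP. At the saddle point the reacting atoms form a ring of five atoms: S1, O6, C8, C9 and C3. Every other level here is a single point on those structures, with no new optimisation.

Anyone planning a route through this step has two questions. How high is the barrier? And does the step release energy or cost it? When I read a barrier in a paper, I want the level beside it, so I take these levels one at a time.

The ground rules come first: unless something else is named, an energy here is an electronic energy at B3LYP-D3(BJ)/def2-SVP in the gas phase and a barrier is counted from the reactant at its lowest located minimum. The calculation gives a 30.1 kcal/mol barrier in electronic energy above the reactant at its lowest located minimum at B3LYP-D3(BJ)/def2-SVP in the gas phase. Beside it stands a 0.3 kcal/mol reaction energy in electronic energy between the reactant and the product, each at its lowest located minimum at B3LYP-D3(BJ)/def2-SVP in the gas phase. Those two numbers are my reference line.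

Now the single points, one level after another. The opening single point brings a 31.5 kcal/mol barrier in electronic energy above the reactant at its lowest located minimum at M06-2X/6-311+G(d,p)//B3LYP-D3(BJ)/def2-SVP in the gas phase. With B3LYP-D3(BJ)/def2-SVP as the reference, M06-2X/6-311+G(d,p)//B3LYP-D3(BJ)/def2-SVP gives a barrier, counted from the reactant at its lowest located minimum, that is 1.4 kcal/mol higher, in electronic energy in the gas phase. For the reaction itself, the same treatment has a 0.5 kcal/mol reaction energy in electronic energy between the reactant and the product, each at its lowest located minimum at M06-2X/6-311+G(d,p)//B3LYP-D3(BJ)/def2-SVP in the gas phase.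

Same structures, next level. The second single point brings a 20.7 kcal/mol barrier in electronic energy above the reactant at its lowest located minimum at PBE0-D3(BJ)/def2-TZVP//B3LYP-D3(BJ)/def2-SVP in the gas phase. With B3LYP-D3(BJ)/def2-SVP as the reference, PBE0-D3(BJ)/def2-TZVP//B3LYP-D3(BJ)/def2-SVP gives a barrier, counted from the reactant at its lowest located minimum, that is 9.4 kcal/mol lower, in electronic energy in the gas phase. The reaction is then described by a -16.7 kcal/mol reaction energy in electronic energy between the reactant and the product, each at its lowest located minimum at PBE0-D3(BJ)/def2-TZVP//B3LYP-D3(BJ)/def2-SVP in the gas phase.

One level remains. The third single point brings a 25.9 kcal/mol barrier in electronic energy above the reactant at its lowest located minimum at ωB97X-D/def2-TZVP//B3LYP-D3(BJ)/def2-SVP in the gas phase. With B3LYP-D3(BJ)/def2-SVP as the reference, ωB97X-D/def2-TZVP//B3LYP-D3(BJ)/def2-SVP gives a barrier, counted from the reactant at its lowest located minimum, that is 4.2 kcal/mol lower, in electronic energy in the gas phase. For the reaction, this last treatment has a -14.7 kcal/mol reaction energy in electronic energy between the reactant and the product, each at its lowest located minimum at ωB97X-D/def2-TZVP//B3LYP-D3(BJ)/def2-SVP in the gas phase.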